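Let us get the step up on the board, structures only: `FC(F)[CH2:1][OH:7].c1cncc(C[CH:4]=[O:2])c1>>FC(F)[CH:1]=[O:7].c1cncc(C[CH2:4][OH:2])c1`. As drawn, from left to right, this step is an uncatalysed transfer of two hydrogens from an alcohol to a carbonyl group. Partner A is `[OH:7][CH2:1]C(F)F`, which bears C1, H1, O7 and H7, and partner B is `[O:2]=[CH:4]Cc1cccnc1`, which bears O2 and C4. Partner A carries two fluorines on the carbon next to C1, and partner B carries a methylene link between C4 and a six-membered ring that holds one nitrogen. Neither partner carries a charge as drawn, and no third molecule stands on the board. Reading the drawing across the arrow, H1 has to go from C1 to C4 and H7 has to go from O7 to O2. C4 begins as a carbonyl carbon double-bonded to O2 and ends as an alcohol carbon; C1 goes the opposite way with O7.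

The first thing the forecaster thought of was H1 moving over with its electron pair, which would be the heavy part of the work. The forecaster reasoned that with no metal or acid the hydride would have to be pushed into an unactivated carbonyl carbon. It reasoned that the difluoromethyl group would make C1 a poor donor and would leave the exchange running uphill. The forecaster judged that the pyridylmethyl group would give C4 no special activation. It inferred that an uphill shift should have a late transition state, with H1 nearer C4 than C1. The forecaster concluded that all of this would land on the barrier above the complex of the two partners.

Now we turn to the calculation, and we begin with H1 at the saddle point. On the C1 side we find an H1-C1 distance of 1.11 Å at the reactant end of the path and an H1-C1 distance of 1.34 Å at the transition state. The forecast of 1.42 Å for H1-C1 is 0.08 Å longer than the calculated value and counts as a hit. On the C4 side the optimised structure has an H1-C4 distance of 1.11 Å at the product end of the path and an H1-C4 distance of 1.34 Å at the transition state. The forecast of 1.30 Å for H1-C4 is 0.04 Å shorter than the calculated value and counts as a hit. Let us hold those two lengths in mind and move to the oxygen side of the drawing. The other moving hydrogen, H7, shows an O7-H7 distance of 1.22 Å and an H7-O2 distance of 1.16 Å.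

We can stand back for a moment and look at what this geometry costs. First our terms for energy: unless something else is named, an energy here is an electronic energy at ωB97M-V/def2-TZVP on geometries from B3LYP-D3(BJ)/def2-SVP in the gas phase and a barrier is counted from the complex of the two partners. Getting each partner into shape has its price, and here the electronic distortion energy of partner A at B3LYP-D3(BJ)/def2-SVP in the gas phase, 53.6 kcal/mol, is larger than that of partner B, 15.8 kcal/mol. The 53.6 kcal/mol of electronic energy to distort partner A, the 15.8 kcal/mol of electronic energy to distort partner B and the electronic interaction energy of -47.5 kcal/mol between them add up to the barrier of 21.9 kcal/mol in electronic energy above the separated molecules at B3LYP-D3(BJ)/def2-SVP in the gas phase. The climb that concerns us comes to a barrier of 38.4 kcal/mol above the complex of the two partners, in electronic energy at ωB97M-V/def2-TZVP//B3LYP-D3(BJ)/def2-SVP in the gas phase. The blind forecast of 41.0 kcal/mol for the barrier in electronic energy above the complex of the two partners at ωB97M-V/def2-TZVP//B3LYP-D3(BJ)/def2-SVP in the gas phase lies 2.6 kcal/mol over the calculated value.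

That leaves the look of the transition state. The charges are IAO charges and the bond orders are of Wiberg's kind, in the IAO basis, at B3LYP-D3(BJ)/def2-SVP. On the path as a whole, the path runs in one stage. The two carbon-oxygen bonds stand at a C1-O7 bond order of 1.34 at the transition state and a C4-O2 bond order of 1.30. For the hydrogen on the carbons, H1-C1 has made 50% of its change in bond order, and H1-C4 has made 49% of its change in bond order. For the hydrogen on the oxygens, O7-H7 has made 53% of its change in bond order, and H7-O2 has made 54% of its change in bond order. Stepping back from the single bonds, the four forming and breaking bonds have made 52% of their change in bond order on average. The blind forecast that the transition state would be late does not hold: this is a central transition state.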